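Exam question: how does the step `FC(F)(F)c1cccc(/[CH:7]=[CH:2]/[CH2:5][N:3]=[N+:1]=[N-:6])c1>>FC(F)(F)c1cccc([C@@H:7]([N:6]=[N+:1]=[N-:3])[CH:2]=[CH2:5])c1` run, bond by bond, and how high is its barrier?

N6-C7 has to form and N3-C5 has to break. In the drawing, C5-C2 rises to a double bond and C2-C7 drops to a single bond, and the azide chain N3, N1, N6 is drawn with two double bonds on both sides. C7 carries the aromatic ring, whose trifluoromethyl group stands meta to it, and C5 is a methylene end in the reactant. As drawn, from left to right, this step is a [3,3]-sigmatropic shift of an allylic azide (Winstein rearrangement).

How long are the two reacting bonds at the saddle point? The breaking bond starts from an N3-C5 distance of 1.48 Å at the reactant end of the path, and the forming bond ends at an N6-C7 distance of 1.48 Å at the product end of the path. The optimised saddle point, with a single imaginary frequency of 280i cm-1, has lengths of 2.13 Å for N6-C7 and 2.23 Å for N3-C5 at the transition state.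

Bond orders are Wiberg bond orders in the IAO basis and charges are IAO charges, at B3LYP-D3(BJ)/def2-SVP. How far has each bond come? N6-C7 has made 36% of its change in bond order at the transition state, and N3-C5 has made 71% of its change in bond order. Along the path N6-C7 lags behind N3-C5. The azide chain shows a bond order of 1.87 for N6-N1 at the transition state and a bond order of 1.94 for N1-N3.

How does charge sit on the two atoms of the new bond? The calculation places N6 with a charge of -0.19 e at the reactant end of the path and N6 with a charge of -0.32 e at the transition state. Its partner has C7 with a charge of -0.13 e at the reactant end of the path and C7 with a charge of -0.03 e at the transition state.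

Where between reactant and product does this structure lie? The two forming and breaking bonds have made 53% of their change in bond order on average, and the saddle point is central. The path has a single stage.

How high is the climb, and where does the step end? Barriers are counted from the minimum at the reactant end of the path; unless something else is named they are given in electronic energy, in the gas phase, at ωB97M-V/def2-TZVP//B3LYP-D3(BJ)/def2-SVP. The calculation gives a 28.1 kcal/mol barrier in electronic energy above the minimum at the reactant end of the path at ωB97M-V/def2-TZVP//B3LYP-D3(BJ)/def2-SVP in the gas phase. The step closes with a reaction energy of 2.3 kcal/mol in electronic energy between the minima at the two ends of the path at ωB97M-V/def2-TZVP//B3LYP-D3(BJ)/def2-SVP in the gas phase.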